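How high is the barrier for `COC/[N:6]=[CH:9]/[O:5][c:1]1ccccc1>>COC[N:6]([CH:9]=[O:5])[c:1]1ccccc1`, and what does the transition state of that step look like?

The forecaster pictured an aryl group moving from oxygen to nitrogen the moment it saw these structures. Let us read them slowly ourselves. In the reactant, C1 is a carbon of the phenyl ring and is bonded to O5. O5 is bonded to C9, and C9 is joined by a double bond to N6, which carries the methoxymethyl group. In the product, C1 is bonded to N6 and C9 has a double bond to O5. So C1-N6 forms and C1-O5 breaks, while O5-C9 rises to a double bond and C9-N6 drops to a single bond.

The step drawn here, read from left to right, is a Chapman rearrangement.

The forecaster reasoned that the migrating carbon would have to travel through a ring holding N6, C9, O5 and C1. It reasoned that N6 would attack C1 while C1-O5 stretched. C1 should become a transient tetrahedral center. The forecaster judged such a step to be costly. It argued that the tied ring, the disturbed phenyl ring at C1 and the limited nucleophilic power of an imine nitrogen should all push the barrier upward. The forecaster reasoned that the phenyl ring lacked any electron-withdrawing substituent and that the methoxymethyl group would give little help. From these costs the forecaster inferred a figure for the barrier.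

For the geometry, the forecaster expected C1-N6 and C1-O5 to have intermediate and rather similar lengths at the transition state. It expected C1-N6 to be a little longer than C1-O5 because nitrogen was larger and the attack would still be under way. With both bonds at a midway stage, the transition state should sit near the middle of the path.

Let us go to the saddle point itself. The calculation locates one with a single imaginary frequency of 615i cm-1. C1-O5 makes up 62% of the stretching of the two forming and breaking bonds in the imaginary mode, and C1-N6 makes up 38% of the stretching of the two forming and breaking bonds in the imaginary mode.

Take the bond that opens. The optimised structures have C1-O5 measuring 1.39 Å at the reactant end of the path and C1-O5 measuring 1.80 Å at the transition state. The forecast of 1.95 Å for C1-O5 turned out 0.15 Å too long, which counts as a hit.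

Now the bond that closes. The product has C1-N6 measuring 1.43 Å at the product end of the path, and the saddle region of the path has C1-N6 measuring 1.92 Å at the transition state. The forecast of 2.05 Å for C1-N6 turned out 0.13 Å too long, which counts as a hit.

How far have the bonds come? By bond order is meant the Wiberg bond order in the IAO basis, by charge the IAO charge, at B3LYP-D3(BJ)/def2-SVP. The optimised structure has a C1-N6 bond order of 0.47 at the transition state and a C1-O5 bond order of 0.50. Beside them stand an O5-C9 bond order of 1.36 and a C9-N6 bond order of 1.56. C1-N6 has covered 46% of the way to its product bond order, and C1-O5 has covered 48% of the way to its product bond order. The two forming and breaking bonds have made 47% of their change in bond order on average.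

The blind forecast that the transition state would be central holds: the transition state is central. C1-O5 and C1-N6 are about equally far along at the transition state, with a synchronicity of 0.98 at the transition state. Along the path the bonds change in one stage.

The charges on the reacting atoms come next, each beside its starting value. The oxygen runs from O5 with a charge of -0.30 e at the reactant end of the path to O5 with a charge of -0.39 e at the transition state. The nitrogen runs from N6 with a charge of -0.35 e at the reactant end of the path to N6 with a charge of -0.28 e at the transition state. The ring carbon runs from C1 with a charge of 0.19 e at the reactant end of the path to C1 with a charge of 0.22 e at the transition state.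

That leaves the energy, which is where your question began. Unless something else is named, an energy here is an electronic energy at PBE0-D3(BJ)/def2-TZVP on geometries from B3LYP-D3(BJ)/def2-SVP in the gas phase and a barrier is counted from the minimum at the reactant end of the path. Across the whole step the calculation has a -19.3 kcal/mol reaction energy in electronic energy between the minima at the two ends of the path at PBE0-D3(BJ)/def2-TZVP//B3LYP-D3(BJ)/def2-SVP in the gas phase.

Surroundings can be added to the model as a continuum. At B3LYP-D3(BJ)/def2-SVP, in electronic energy, the SMD (solvation model based on density) continuum model of toluene in place of the gas phase lowers the barrier, counted from the reactant at its lowest located minimum, by 1.6 kcal/mol. At B3LYP-D3(BJ)/def2-SVP, in electronic energy, the SMD (solvation model based on density) continuum model of acetonitrile in place of the gas phase lowers the barrier, counted from the reactant at its lowest located minimum, by 3.1 kcal/mol.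

Finally, the climb itself, level by level. The barrier in electronic energy above the minimum at the reactant end of the path in the gas phase, always with the saddle point and the minima on both sides as optimised at B3LYP-D3(BJ)/def2-SVP, comes to 43.9 kcal/mol at B3LYP-D3(BJ)/def2-SVP, 48.9 kcal/mol at M06-2X/def2-TZVP, 43.9 kcal/mol at PBE0-D3(BJ)/def2-SVP, 45.0 kcal/mol at ωB97X-D/6-311+G(d,p) and 43.3 kcal/mol at PBE0-D3(BJ)/def2-TZVP. The blind forecast of 40.0 kcal/mol for the barrier in electronic energy above the minimum at the reactant end of the path at PBE0-D3(BJ)/def2-TZVP//B3LYP-D3(BJ)/def2-SVP in the gas phase turned out 3.3 kcal/mol too low.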